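`Br/[CH:4]=[CH:5]/[CH:9]=[CH2:8].C1CC1[CH:2]=[O:3]`

Two new bonds have to be made: C4-C2 forms between the bromine-bearing end of the diene and the aldehyde carbon, and C8-O3 forms between the bare methylene end of the diene and the aldehyde oxygen. No bond breaks completely. The carbonyl link C2-O3 drops to a single bond. In the chain, C4-C5 drops to a single bond, C9-C8 drops to a single bond, and C5-C9 rises to a double bond. Three double bonds, two between carbons and one between carbon and oxygen, thus give way to one double bond between carbons.

The diene is `C=C/C=C/Br`, with labels `Br/[CH:4]=[CH:5]/[CH:9]=[CH2:8]`. It is an open chain of four carbons, running C4, C5, C9, C8. C4 carries the bromine and one hydrogen, C5 and C9 carry one hydrogen each, and C8 carries two hydrogens. Across the double bond at C4, the bromine is drawn trans to the rest of the chain.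

The partner is `O=CC1CC1`, with labels `C1CC1[CH:2]=[O:3]`. It is an aldehyde: C2 carries one hydrogen, the oxygen O3 and a cyclopropyl group. That three-membered ring is attached directly to a reacting atom, and none of its own bonds is among those that change.

The whole step reads `Br/[CH:4]=[CH:5]/[CH:9]=[CH2:8].C1CC1[CH:2]=[O:3]>>Br[C@@H:4]1[CH:5]=[CH:9][CH2:8][O:3][C@H:2]1C1CC1`. The product, `Br[C@@H]1C=CCO[C@H]1C1CC1`, is a six-membered ring of five carbons and one oxygen. With labels it is `Br[C@@H:4]1[CH:5]=[CH:9][CH2:8][O:3][C@H:2]1C1CC1`. Going round it, the atoms run C4, C5, C9, C8, O3, C2 and back to C4. The bromine stays on C4 and the cyclopropyl group stays on C2, so these two groups end up on neighbouring ring carbons, each drawn with a defined configuration. O3 is now the ring oxygen, flanked by C2 and the methylene carbon C8.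

This reaction's class has a card, which rests on 36 reactions of our own computing; each is, as drawn, a hetero-Diels-Alder reaction of a diene with a heterodienophile, and has a path that joins its two ends; all of them are computed here along the path that takes the exo approach, and pair butadiene or a 1-substituted open-chain diene with an aliphatic aldehyde. Energies are electronic energies at ωB97M-V/def2-TZVP//B3LYP-D3(BJ)/def2-SVP in the gas phase; a barrier counts from the separated molecules. The card's barriers have a median of 27.4 kcal/mol; eight of ten lie between 21.1 kcal/mol and 30.8 kcal/mol. How far such an estimate carries, the members show: left out in turn and given the median of the others, they are missed by 2.8 kcal/mol on the mean; for 50% of them the estimate lies within two kcal/mol. Left out in its turn, this reaction is given 27.4 kcal/mol. The barrier from the calculation itself is 27.9 kcal/mol. That lies inside the span of the card's middle eight tenths. The estimate came out 0.5 kcal/mol too low, a miss smaller than the card's mean error of 2.8 kcal/mol. At the saddle point, for C4-C2 eight of ten of the card's reactions have 2.00 Å to 2.19 Å, the card estimates 2.08 Å, and the calculation gives 2.11 Å; for C8-O3 eight of ten of the card's reactions have 1.87 Å to 2.05 Å, the card estimates 1.99 Å, and the calculation gives 1.95 Å. As judged by how far its bonds have changed, the saddle point is central.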